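`CO[C:6]1=[CH:2][C@H:5](OC(C)=O)[C:7]1=O`

A: Start with what is drawn. C5 bears the acetoxy group and a hydrogen, C6 bears the methoxy group, C7 is the ring carbonyl carbon, and C2 is the ring carbon double-bonded to C6. The step is `CO[C:6]1=[CH:2][C@H:5](OC(C)=O)[C:7]1=O>>CO[C:6](/[CH:2]=[CH:5]\OC(C)=O)=[C:7]=O`.

B: Which bonds change?

A: C7-C5 breaks. C7-C6 rises to a double bond, C2-C5 rises to a double bond, and C6-C2 drops to a single bond.

A: As drawn, from left to right, this step is an electrocyclic ring opening of a cyclobutenone to a vinylketene.

B: What would one expect from the structures alone?

A: The forecaster reasoned that the acetoxy group would have to rotate inward. It argued that an oxygen group should prefer to rotate outward, so it expected the inward path to cost extra. Loss of the four-membered ring should push the energy down, and formation of the ketene should push it up. The forecaster concluded that the reaction would end mildly uphill.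

B: Then to the numbers. On what footing are they given?

A: The level is ωB97M-V/def2-TZVP//B3LYP-D3(BJ)/def2-SVP in the gas phase and the energies are given in electronic energy, unless something else is named; a barrier is counted from the reactant at its lowest located minimum.

B: How high is the climb?

A: The calculation finds a barrier of 42.0 kcal/mol in electronic energy above the reactant at its lowest located minimum at ωB97M-V/def2-TZVP//B3LYP-D3(BJ)/def2-SVP in the gas phase. The blind forecast of 33.0 kcal/mol for the barrier in electronic energy above the reactant at its lowest located minimum at ωB97M-V/def2-TZVP//B3LYP-D3(BJ)/def2-SVP in the gas phase came out 9.0 kcal/mol too low.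

B: And the far end of the step?

A: Opening the ring costs a reaction energy in electronic energy between the separate, relaxed molecules of the two sides at ωB97M-V/def2-TZVP//B3LYP-D3(BJ)/def2-SVP in the gas phase that comes to 10.5 kcal/mol. The blind forecast of 7.0 kcal/mol for the reaction energy in electronic energy between the separate, relaxed molecules of the two sides at ωB97M-V/def2-TZVP//B3LYP-D3(BJ)/def2-SVP in the gas phase came out 3.5 kcal/mol too low.

B: Suppose the count starts at the minimum at the reactant end of the path?

A: That start gives a barrier of 42.0 kcal/mol in electronic energy above the minimum at the reactant end of the path at ωB97M-V/def2-TZVP//B3LYP-D3(BJ)/def2-SVP in the gas phase.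

B: And other levels on the same geometries?

A: Keeping the structures of the saddle point and of the minima on both sides as B3LYP-D3(BJ)/def2-SVP gave them, the barrier in electronic energy above the reactant at its lowest located minimum in the gas phase is 37.4 kcal/mol at B3LYP-D3(BJ)/def2-SVP, 37.4 kcal/mol at B3LYP-D3(BJ)/6-31G(d), 41.4 kcal/mol at M06-2X/6-311+G(d,p), 42.2 kcal/mol at M06-2X/6-31G(d) and 42.0 kcal/mol at ωB97M-V/def2-TZVP.

B: Set those against the level of the geometries.

A: Take the same functional with the other basis set: going from B3LYP-D3(BJ)/def2-SVP to B3LYP-D3(BJ)/6-31G(d)//B3LYP-D3(BJ)/def2-SVP, in electronic energy in the gas phase, moves the barrier, counted from the reactant at its lowest located minimum, by 0.0 kcal/mol, which counts as about the same. For the other functional, going from B3LYP-D3(BJ)/def2-SVP to M06-2X/6-31G(d)//B3LYP-D3(BJ)/def2-SVP, in electronic energy in the gas phase, raises the barrier, counted from the reactant at its lowest located minimum, by 4.8 kcal/mol, and going from B3LYP-D3(BJ)/def2-SVP to M06-2X/6-311+G(d,p)//B3LYP-D3(BJ)/def2-SVP, in electronic energy in the gas phase, raises the barrier, counted from the reactant at its lowest located minimum, by 3.9 kcal/mol.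

B: What about continuum media?

A: The calculation has three of them. Going from the gas phase to a conductor-like polarizable continuum model of toluene at B3LYP-D3(BJ)/def2-SVP, in electronic energy, moves the barrier, counted from the reactant at its lowest located minimum, by 0.3 kcal/mol, which counts as about the same. Next, going from the gas phase to the SMD (solvation model based on density) continuum model of toluene at B3LYP-D3(BJ)/def2-SVP, in electronic energy, moves the barrier, counted from the reactant at its lowest located minimum, by 0.9 kcal/mol, which counts as about the same. The third case: going from the gas phase to a conductor-like polarizable continuum model of acetonitrile at B3LYP-D3(BJ)/def2-SVP, in electronic energy, moves the barrier, counted from the reactant at its lowest located minimum, by 0.5 kcal/mol, which counts as about the same.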